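Look at what sits on the reacting atoms in this reaction: `CO[C@H:2]([CH:1]=[CH2:5])[O:7][C:3]#[N:4]>>CO/[CH:2]=[CH:1]/[CH2:5][N:4]=[C:3]=[O:7]`. C2 is a stereocentre and carries four different things: a hydrogen, a methoxy group, the vinyl group made of C1 and C5, and O7. O7 in turn carries the cyano group, with C3 triple-bonded to N4. As drawn, from left to right, this step is a [3,3]-sigmatropic rearrangement of an allylic cyanate or thiocyanate to an isocyanate or isothiocyanate.

What does that ask of the bonds? Take the reactant, `[CH2:5]=[CH:1][C@@H:2](OC)[O:7][C:3]#[N:4]`, at its two ends. At one end stands N4, the nitrogen of the cyano group, bonded to C3 alone. At the other end stands C5, a methylene end with two hydrogens, double-bonded to C1. You can see that these two atoms are not joined as drawn, and the step joins them: N4-C5 forms. Which bond is lost? O7-C2 breaks, and that is the link between the oxygen and the carbon bearing the methoxy group. Four further bonds change their order. C3-O7 rises to a double bond, and C2-C1 rises to a double bond. C1-C5 drops to a single bond, and N4-C3 passes from a triple to a double bond. How many atoms take part? Count C1, C2, O7, C3, N4 and C5: at the saddle point these reacting atoms form a ring of six atoms. And what is new in the product, `CO/[CH:2]=[CH:1]/[CH2:5][N:4]=[C:3]=[O:7]`? You now have an isocyanate group on the methylene carbon C5. C2 is no longer a stereocentre, and the methoxy group and C5 stand trans across the new double bond.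

The geometries come from B3LYP-D3(BJ)/def2-SVP; the barriers, electronic energies in the gas phase, count from the reactant at its lowest located minimum. Between M06-2X/def2-TZVP and ωB97M-V/def2-TZVP this step's barrier moves by -1.6 kcal/mol: from 13.7 kcal/mol to 12.1 kcal/mol. Over 165 steps of the class, computed alike, that change has a median of -2.2 kcal/mol; its middle eight tenths run from -2.8 kcal/mol to -1.1 kcal/mol: this step lies inside that span. In eight of ten or more of these steps the class's median, added to the barrier at M06-2X/def2-TZVP, gave the barrier at ωB97M-V/def2-TZVP to within 1.1 kcal/mol: on a next step of the class computed alike allow for that much. Held against this step: the sum, 11.5 kcal/mol, lies 0.6 kcal/mol from the barrier at ωB97M-V/def2-TZVP, 12.1 kcal/mol: inside the allowance.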